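`C1CC1[CH2:8][OH:5].COC[N:7]=[CH2:4]`

Take nothing on trust and start with what is drawn. On the alcohol side, C8 bears a cyclopropyl ring, the oxygen O5 and the hydrogen H8, and O5 bears H5. On the imine side, N7 bears a methoxymethyl group and is drawn double to C4, a bare methylene end. The reaction as drawn is `C1CC1[CH2:8][OH:5].COC[N:7]=[CH2:4]>>C1CC1[CH:8]=[O:5].COC[NH:7][CH3:4]`.

The step drawn here, read from left to right, is an uncatalysed transfer of two hydrogens from an alcohol to an imine.

Read from the drawing, H8-C4 and H5-N7 form, while H8-C8 and O5-H5 break. C8-O5 rises to a double bond, and C4-N7 drops to a single bond.

What should all this cost? The forecaster reasoned that two bonds to hydrogen would have to stretch at once. It reasoned that the cyclopropyl ring would lower the resulting barrier slightly. The forecaster expected H8-C8 to change before H8-C4. It reasoned that H5 would move to N7 early, that positive character would build on C4, and that this would draw H8 out. The forecaster judged that the aldehyde would be less stable than the alcohol and that the amine would be more stable than the imine. The transition state should therefore sit centrally. It also expected a single concerted stage with no hidden intermediate.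

Now to the path itself. Energies are given in electronic energy at B3LYP-D3(BJ)/def2-SVP in the gas phase and a barrier is counted from the complex of the two partners, unless something else is named. By bond order is meant the Wiberg bond order in the IAO basis.

How far is H8 from C4, and H5 from N7, at a point on the climb? Once 24% of the stretch of the path in which the bonds change lies behind, the electronic energy at B3LYP-D3(BJ)/def2-SVP in the gas phase has come to 16.3 kcal/mol above the complex of the two partners; H8-C4 measures 1.75 Å (bond order 0.10), H5-N7 measures 1.52 Å (0.20), H8-C8 measures 1.12 Å (0.84), O5-H5 measures 1.01 Å (0.68).

Where does the transition state lie? 45% of the stretch of the path in which the bonds change lies before the transition state. The blind forecast that the transition state would be central holds: judged by how far the bond changes have come at the transition state, 46% on average (under 40% early, over 60% late), the transition state is central; the per cent of the stretch says where it lies on the way, which is another measure.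

Does H8-C8 match H8-C4 at that saddle point? H8-C8 and H8-C4 are about equally far along at the transition state. And is O5-H5 any further on than H8-C8? At the transition state, O5-H5 is further along than H8-C8.

How high is the transition state? One answer is a 34.3 kcal/mol barrier at ωB97M-V/def2-TZVP//B3LYP-D3(BJ)/def2-SVP in the gas phase, in electronic energy, above the complex of the two partners. The other is a 26.6 kcal/mol barrier at B3LYP-D3(BJ)/def2-SVP in the gas phase, in electronic energy, above the complex of the two partners. The blind forecast of 28.0 kcal/mol for the barrier in electronic energy above the complex of the two partners at B3LYP-D3(BJ)/def2-SVP in the gas phase turned out 1.4 kcal/mol too high, which counts as a hit.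

Does H8 let go of C8 ahead of its arrival at C4? H8-C8 has made half of its change by 52% of the stretch of the path in which the bonds change, and H8-C4 has made half of its change by 53% of that stretch. The blind forecast that H8-C8 would change before H8-C4 along the path stays open: the calculation does not settle it. As for the form of the path, the forecast that the path would run in one stage holds: along the path the bonds change in one stage.

Do H8-C8 and O5-H5 truly let go further on? Once 99% of the stretch of the path in which the bonds change lies behind, the electronic energy at B3LYP-D3(BJ)/def2-SVP in the gas phase has come to 0.7 kcal/mol above the complex of the two partners; H8-C4 measures 1.11 Å (bond order 0.89), H5-N7 measures 1.01 Å (0.85), H8-C8 measures 1.96 Å (0.05), O5-H5 measures 1.77 Å (0.06).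

The path goes on beyond the point at 99% of that stretch: the energy there is still 12.6 kcal/mol above the minimum at the product end of the path. The step has a -11.9 kcal/mol reaction energy at B3LYP-D3(BJ)/def2-SVP in the gas phase, in electronic energy, between the minima at the two ends of the path.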